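`O=[C:2]=[CH:9]Cl.CC(C)(C)[CH:3]=[O:4]>>CC(C)(C)[C@@H:3]1[C@H:9](Cl)[C:2](=O)[O:4]1`

`O=[C:2]=[CH:9]F.CC(C)(C)[CH:3]=[O:4]>>CC(C)(C)[C@@H:3]1[C@H:9](F)[C:2](=O)[O:4]1`

The two reactions drawn here belong to one class: read from left to right, each is a [2+2] cycloaddition of a ketene with a carbonyl compound to a beta-lactone.

The single change between the two structures is the halogen atom on C9 of the ketene: chlorine in the chloro member, fluorine in the fluoro member. C9 is itself a reacting atom, one that gains a bond, so the changed group sits directly on an atom of the new framework. In each ketene, C9 also bears one hydrogen and is doubly bonded to C2, which in turn is doubly bonded to an oxygen atom. The partner in both members is an aldehyde: its carbonyl carbon C3 bears a hydrogen and a tert-butyl group and is doubly bonded to O4. In both reactions two bonds form, C9-C3 and C2-O4, and no bond breaks outright. C9-C2 drops to a single bond, and C3-O4 drops to a single bond. The oxygen atom on C2 stays doubly bonded and lies outside the new ring. Each product is a four-membered lactone ring. Its ring atoms are C3, C9, C2 and O4, with the tert-butyl group on C3 and the halogen on C9. Both C3 and C9 are drawn as stereocentres.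

Electronic energy and the gas phase apply to every barrier here; two barriers that lie 1.0 kcal/mol or less apart count as too close to call; the geometries come from B3LYP-D3(BJ)/def2-SVP for both levels; the zero of both barriers is the separated molecules.

At M06-2X/def2-TZVP, the chloro member has a barrier of 18.8 kcal/mol and the fluoro member one of 14.0 kcal/mol: the fluoro member has the lower barrier, by 4.8 kcal/mol.

At ωB97M-V/def2-TZVP the barrier is 17.9 kcal/mol for the chloro member and 13.1 kcal/mol for the fluoro member; the fluoro member's is the lower by 4.8 kcal/mol.

Between M06-2X/def2-TZVP and ωB97M-V/def2-TZVP the two barriers move by -0.9 kcal/mol (the chloro member) and -0.9 kcal/mol (the fluoro member): taken as the fluoro member's barrier less the chloro member's, the gap is -4.8 kcal/mol before the change and after, the same to the tenth.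

For the 461 pairs counted in this class, which 357 reactions make up, by size, the median move is 1.0 kcal/mol for a barrier and 0.2 kcal/mol for a gap, and eight gaps of ten move by 0.6 kcal/mol or less; among the 335 pairs with a called gap at M06-2X/def2-TZVP the order is the same at ωB97M-V/def2-TZVP for 322, the other way round for none and too close to call for 13; this pair is among those counted.

Turning to a further pair of the class, the gap at M06-2X/def2-TZVP stands for the gap at ωB97M-V/def2-TZVP, give or take 0.6 kcal/mol in eight cases of ten; the barriers themselves move at least twice as far: 1.0 kcal/mol in the median against 0.2 kcal/mol; what is counted is what the change of level does to a pair's gap, not the error of either level.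

This pair's gap moves by 0.0 kcal/mol, within the allowance of 0.6 kcal/mol; the fluoro member has the lower barrier at M06-2X/def2-TZVP and at ωB97M-V/def2-TZVP alike: the order holds.

How often such an estimate holds was counted on some computed cases of the class; for further cases it may hold less often.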